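What bonds does the step `CC(=O)[N-:1][N+:5](C)=[CH2:2].c1cc(C[C:8]#[CH:6])co1>>CC(=O)[N:1]1[N:5](C)[CH2:2][CH:6]=[C:8]1Cc1ccoc1` change, and how high is its barrier in two kinds of calculation? C2-C6 and N1-C8 have to be made, C2-N5 drops to a single bond, and C6-C8 drops to a double bond. As drawn, from left to right, this step is a 1,3-dipolar cycloaddition of an azomethine imine to an alkyne. The azomethine imine is `CC(=O)[N-:1][N+:5](C)=[CH2:2]`. Its three-atom chain runs from N1 through N5 to C2. N1 carries the formal negative charge and an acetyl group. N5 carries the formal positive charge and a methyl group, and a double bond joins it to C2. C2 is a methylene end with two hydrogens. The alkyne is `c1cc(C[C:8]#[CH:6])co1`. C6 is its terminal carbon and bears one hydrogen. C8 bears a methylene group, which links the triple bond to a furan ring at a ring carbon that has no bond to the ring oxygen. The product is `CC(=O)[N:1]1[N:5](C)[CH2:2][CH:6]=[C:8]1Cc1ccoc1`. New in it is a five-membered ring of N1, N5, C2, C6 and C8, with a double bond between C6 and C8 and no formal charges. N1 bears the acetyl group and is bonded to N5 and C8. N5 bears the methyl group and is bonded to N1 and C2. C2 is a ring methylene bonded to C6. C6 keeps its hydrogen, and C8 bears the methylene group that leads to the furan ring. The geometries come from B3LYP-D3(BJ)/def2-SVP; the barriers, electronic energies in the gas phase, count from the separated molecules. 16.7 kcal/mol at B3LYP/def2-SVP, 6.7 kcal/mol at B3LYP-D3(BJ)/def2-SVP: this step's barrier moves by -10.0 kcal/mol between the two. In its class the 392 steps computed alike have a median move of -8.6 kcal/mol; eight of ten are found in the span from -10.1 kcal/mol to -7.3 kcal/mol: this step lies inside that span. Take the barrier at B3LYP/def2-SVP of a next step computed alike and add the median of its class; the barrier at B3LYP-D3(BJ)/def2-SVP should lie within 1.5 kcal/mol of that: among the steps counted the allowance covered eight of ten or more. If nothing is added, this step's barrier at B3LYP/def2-SVP is 10.0 kcal/mol off the one at B3LYP-D3(BJ)/def2-SVP; the median puts the sum at 8.1 kcal/mol, a distance of 1.4 kcal/mol: within the allowance. The 392 steps counted include this step.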